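How high is the barrier of this step, given that one saddle point can be quoted as several numbers?

Let us start from the drawing, and I will take it slowly: `C[Si](C)(C)[C:7]#[N+:4][O-:6].C[C:3]#[CH:8]>>C[Si](C)(C)[c:7]1[n:4][o:6][c:3](C)[cH:8]1`. A trimethylsilyl group sits on C7, the carbon end of the three-atom unit C7, N4, O6. On the other partner, a methyl group sits on C3, and C8 carries a hydrogen. Two bonds form, C7-C8 and O6-C3, and they close a ring of five atoms.

The step drawn here, read from left to right, is a 1,3-dipolar cycloaddition of a nitrile oxide to an alkyne.

Before any number, consider what a forecaster would reason from these structures. The forecaster expected the trimethylsilyl group to lower the frontier-orbital gap slightly, and so to raise the barrier only a little, a mistaken inference, since a smaller gap by itself tends to lower a barrier. The forecaster thought the methyl group on C3 would add a small cost where the oxygen bonds. It reasoned that this addition should be intrinsically fast, with an early transition state. The forecaster expected the step to release energy. It reasoned that two weak pi bonds would be exchanged for two new sigma bonds. The dipole should also lose its charge separation, and the new ring should add stabilization.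

Now we need a common convention for the energies. Barriers are counted from the separated molecules; unless something else is named they are given in electronic energy, in the gas phase, at ωB97M-V/def2-TZVP//B3LYP-D3(BJ)/def2-SVP.

Think of the kinds of energy as a ladder, and we will take one rung at a time. The bottom rung is a barrier in electronic energy above the separated molecules at ωB97M-V/def2-TZVP//B3LYP-D3(BJ)/def2-SVP in the gas phase that comes to 20.3 kcal/mol. The blind forecast of 12.0 kcal/mol for the barrier in electronic energy above the separated molecules at ωB97M-V/def2-TZVP//B3LYP-D3(BJ)/def2-SVP in the gas phase lies 8.3 kcal/mol under the calculated value.

With zero-point energy included, the next rung is a barrier in electronic energy with zero-point energy above the separated molecules at ωB97M-V/def2-TZVP//B3LYP-D3(BJ)/def2-SVP in the gas phase that comes to 20.7 kcal/mol.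

The enthalpy of activation is the heat content of the saddle point minus that of the separated molecules, with the zero-point and thermal energies of each counted in. On this rung the calculation has a barrier in enthalpy above the separated molecules at ωB97M-V/def2-TZVP//B3LYP-D3(BJ)/def2-SVP in the gas phase that comes to 20.3 kcal/mol.

Free energy comes next, as a barrier in free energy (harmonic, 1 atm) above the separated molecules at ωB97M-V/def2-TZVP//B3LYP-D3(BJ)/def2-SVP in the gas phase that comes to 30.7 kcal/mol. Treating the low modes differently yields a barrier in free energy (low modes after Grimme, 1 atm) above the separated molecules at ωB97M-V/def2-TZVP//B3LYP-D3(BJ)/def2-SVP in the gas phase that comes to 31.4 kcal/mol. Changing the standard state brings us to a barrier in free energy (harmonic, 1 M) above the separated molecules at ωB97M-V/def2-TZVP//B3LYP-D3(BJ)/def2-SVP in the gas phase that comes to 28.8 kcal/mol. The last rung combines both changes, as a barrier in free energy (low modes after Grimme, 1 M) above the separated molecules at ωB97M-V/def2-TZVP//B3LYP-D3(BJ)/def2-SVP in the gas phase that comes to 29.5 kcal/mol.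

So where does the step lead? The path closes with a reaction energy in electronic energy between the minima at the two ends of the path at ωB97M-V/def2-TZVP//B3LYP-D3(BJ)/def2-SVP in the gas phase that comes to -65.2 kcal/mol. That path also has a reaction energy in electronic energy between the minima at the two ends of the path at B3LYP-D3(BJ)/def2-SVP in the gas phase that comes to -61.2 kcal/mol. The calculation also reports a reaction energy in electronic energy between the separate, relaxed molecules of the two sides at ωB97M-V/def2-TZVP//B3LYP-D3(BJ)/def2-SVP in the gas phase that comes to -69.8 kcal/mol. The blind forecast of -68.0 kcal/mol for the reaction energy in electronic energy between the separate, relaxed molecules of the two sides at ωB97M-V/def2-TZVP//B3LYP-D3(BJ)/def2-SVP in the gas phase lies 1.8 kcal/mol over the calculated value and counts as a hit.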